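Which groups sit at the reacting atoms of `C[c:2]1[n:7][n:6][cH:9][n:11][n:10]1.C[C:1]#[C:4]CO>>C[C@:2]12[N:7]=[N:6][C@H:9]([N:11]=[N:10]1)[C:4](CO)=[C:1]2C`? On the ring, C2 carries a methyl group and C9 a hydrogen. On the alkyne, C1 carries a methyl group and C4 a hydroxymethyl group.

As drawn, from left to right, this step is a Diels-Alder reaction of an azine with an alkyne.

What are the molecules on the left? The azine `C[c:2]1[n:7][n:6][cH:9][n:11][n:10]1` is a six-membered ring of four nitrogen atoms and two carbon atoms. C2 and C9 are those two carbons, and they stand opposite each other in the ring. The alkyne `C[C:1]#[C:4]CO` is a chain of four carbons that ends in a hydroxyl group, with its triple bond between C1 and C4.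

What stands on the right? One molecule, `C[C:1]1=[C:4](CO)[C@H:9]2[N:11]=[N:10][C@:2]1(C)[N:7]=[N:6]2`, a bicycle with C2 and C9 as its bridgeheads. Three bridges of two atoms each span them, and each bridge holds a double bond: two between nitrogens and one between carbons.

Which bonds are new? C2-C1 and C9-C4 form. The carbon bearing the methyl group of the ring is thereby bonded to the methyl-bearing end of the alkyne, and the carbon bearing the hydrogen to the hydroxymethyl-bearing end.

Which bonds are gone? None breaks as drawn, but several change. C1-C4 is triple on the left and double on the right. C2-N7, C2-N10, N6-C9 and N11-C9 each drop to a single bond. N7-N6 and N10-N11 each rise to a double bond.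

A reaction energy here is the product side's energy less the reactant side's, taken between the separate, relaxed molecules of the two sides; energies, geometries and harmonic frequencies alike come from B3LYP-D3(BJ)/def2-SVP, gas phase; throughout this class two molecules become one. For this step the calculation gives a reaction energy of -39.7 kcal/mol in electronic energy and of -36.1 kcal/mol with zero-point energy: its correction is +3.6 kcal/mol. The correction is a change in zero-point energy, the energy that every vibration keeps even at absolute zero: where two molecules join, part of their translation and rotation turns into new vibrations, which add to the product side's zero-point energy. Over all 30,156 computed steps in which two molecules become one, whatever their class, none larger than 28 non-hydrogen atoms, the middle one of the corrections is +4.5 kcal/mol; four in five stay between +3.4 kcal/mol and +5.6 kcal/mol; where no class is known, the rule by the count of molecules serves: add 4.5 kcal/mol to the electronic reaction energy and keep a margin of 1.1 kcal/mol. That count is mostly of cycloadditions, though, and a whole class of any kind can lie outside its margin. +3.5 kcal/mol is the median correction of 182 counted steps of this one class; four in five of them lie from +3.0 kcal/mol to +3.9 kcal/mol; this step lies inside that range. The class's rule gives a further step's reaction energy with zero-point energy as its electronic reaction energy plus 3.5 kcal/mol, and its margin is 0.5 kcal/mol, and at least four in five of the counted corrections lie that near the median; neither margin says how accurate a reaction energy is at this level: each measures the spread of the correction. Worked on this step, the rule by the count of molecules gives -35.2 kcal/mol; the calculation has -36.1 kcal/mol; the two lie 0.9 kcal/mol apart, inside the count's margin of 1.1 kcal/mol. With the class's median instead, -39.7 kcal/mol plus 3.5 kcal/mol makes -36.2 kcal/mol, 0.1 kcal/mol away from the computed -36.1 kcal/mol, inside the class's margin of 0.5 kcal/mol; of the two the class's rule lands nearer.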